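How high is the barrier for this hydrogen move, given that one saddle point can be quoted with several different numbers?

Start with what is drawn: `C/[C:1]([C:2](F)=[CH2:7])=[CH:4]/[CH3:5]>>C/[C:1](=[C:2](\F)[CH3:7])[CH:4]=[CH2:5]`. In the reactant, C5 is a methyl carbon that carries H5, and it sits on C4. C4 is double-bonded to C1, which bears a methyl group. C1 is joined to C2, which bears the fluorine and is double-bonded to the methylene end C7. H5 has to leave C5 and reach C7, so the H5-C7 bond forms and the H5-C5 bond breaks. Along the chain, C5-C4 rises to a double bond, C4-C1 drops to a single bond, C1-C2 rises to a double bond and C2-C7 drops to a single bond.

As drawn, from left to right, this step is a [1,5]-sigmatropic hydrogen shift.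

The forecaster reasoned that the hydrogen would cross in one concerted move with no charge build-up. It thought the fluorine on C2 and the methyl group on C1 would contribute little to the migration. The forecaster argued that the forming H5-C7 bond would only partly repay the breaking H5-C5 bond. The forecaster pictured the chain folding to bring C5 and C7 close. That cost should keep the barrier near the unsubstituted value. The forecaster reasoned that the substitution of the double bonds would roughly cancel between the two sides. It thought the monosubstituted vinyl group of the product would be the least stabilised alkene, so it expected the step to be slightly uphill.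

To put a number on the climb, we need a convention: unless the sentence names something else, read every energy as electronic energy at ωB97M-V/def2-TZVP on geometries from B3LYP-D3(BJ)/def2-SVP in the gas phase and every barrier as measured from the reactant at its lowest located minimum. The calculation finds a 37.9 kcal/mol barrier above the reactant at its lowest located minimum, in electronic energy at ωB97M-V/def2-TZVP//B3LYP-D3(BJ)/def2-SVP in the gas phase. The blind forecast of 36.0 kcal/mol for the barrier in electronic energy above the reactant at its lowest located minimum at ωB97M-V/def2-TZVP//B3LYP-D3(BJ)/def2-SVP in the gas phase was 1.9 kcal/mol too low, which counts as a hit.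

Next we vary the method. Keeping the structures of the saddle point and of the minima on both sides as B3LYP-D3(BJ)/def2-SVP gave them, the barrier in electronic energy above the reactant at its lowest located minimum in the gas phase is 34.7 kcal/mol at B3LYP-D3(BJ)/def2-SVP, 35.7 kcal/mol at B3LYP-D3(BJ)/def2-TZVP, 37.0 kcal/mol at ωB97X-D/6-311+G(d,p), 36.2 kcal/mol at ωB97X-D/def2-SVP and 37.9 kcal/mol at ωB97M-V/def2-TZVP. Two of these entries can also be stated as shifts. In electronic energy in the gas phase, the change from B3LYP-D3(BJ)/def2-SVP to ωB97X-D/def2-SVP//B3LYP-D3(BJ)/def2-SVP raises the barrier, counted from the reactant at its lowest located minimum, by 1.5 kcal/mol. Likewise, in electronic energy in the gas phase, the change from B3LYP-D3(BJ)/def2-SVP to ωB97X-D/6-311+G(d,p)//B3LYP-D3(BJ)/def2-SVP raises the barrier, counted from the reactant at its lowest located minimum, by 2.3 kcal/mol.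

Now, where does the step lead? The step has a reaction energy that comes to -0.5 kcal/mol between the minima at the two ends of the path, in electronic energy at ωB97M-V/def2-TZVP//B3LYP-D3(BJ)/def2-SVP in the gas phase. The path also shows a reaction energy that comes to -0.5 kcal/mol between the minima at the two ends of the path, in electronic energy at B3LYP-D3(BJ)/def2-SVP in the gas phase. The step also has a reaction energy that comes to -3.1 kcal/mol between the reactant and the product, each at its lowest located minimum, in electronic energy at ωB97M-V/def2-TZVP//B3LYP-D3(BJ)/def2-SVP in the gas phase. The blind forecast of 2.0 kcal/mol for the reaction energy in electronic energy between the reactant and the product, each at its lowest located minimum at ωB97M-V/def2-TZVP//B3LYP-D3(BJ)/def2-SVP in the gas phase was 5.1 kcal/mol too high.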